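`COC(=O)[C:4]#[N+:5][S-:9].CO[C:2]1=[CH:6]CCC1=O`

C4-C6 and S9-C2 are the two bonds you have to make here, and this is the reaction that holds them: `COC(=O)[C:4]#[N+:5][S-:9].CO[C:2]1=[CH:6]CCC1=O>>COC(=O)[C:4]1=[N:5][S:9][C@:2]2(OC)C(=O)CC[C@H:6]12`. And which bonds have to be broken? No bond is lost outright, but two bonds are drawn with a lower order on the right-hand side, as you will see when you read the two sides.

Take the open-chain partner. It runs from the methyl ester through C4 to N5 and on to S9. C4-N5 is drawn as a triple bond, N5 bears a formal plus charge and S9 a formal minus charge, so this is a nitrile sulfide. What does the other partner bring? It is a ring of five atoms holding a ketone and two methylene groups. Its double bond is C6-C2. C2 carries the methoxy group and stands next to the ketone carbon, while C6 carries a hydrogen and stands next to a methylene group.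

Now look at the ends. C4 and S9 are the two ends of the chain C4, N5, S9, and C6 and C2 are the two ends of the double bond. C4 joins C6 and S9 joins C2, so a new ring closes through all five of these atoms. Count it on the product side: the product as drawn has two rings of five atoms sharing one bond. That shared bond is C6-C2, which drops to a single bond. C4-N5 is drawn as a double bond in the product, with the ester group still on C4, and N5 and S9 are drawn uncharged there. C2 now holds the methoxy group, S9, the ketone carbon and C6. C6 holds its hydrogen, C4, C2 and a methylene carbon. The ketone, the ester group and the methoxy group pass through unchanged as drawn.

How high is the barrier to this step, and how far does it differ from one setting to the next?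

Energies are electronic, at B3LYP-D3(BJ)/def2-SVP; the barrier is counted from the complex of the two partners; each number in a solvent rests on single points at the gas-phase geometries and is set against the gas phase; 0.5 kcal/mol or less counts as about the same. The calculation finds a barrier of 4.7 kcal/mol in the gas phase. In the conductor-like model acetonitrile raises the barrier by 0.7 kcal/mol and toluene raises it by 0.3 kcal/mol: the second counts as about the same as in the gas phase. In SMD acetonitrile raises the barrier by 0.8 kcal/mol and toluene raises it by 0.8 kcal/mol. For each solvent the two continuum models, the conductor-like one and SMD, give barriers within 0.5 kcal/mol of each other. Charges are IAO charges. The labelled atoms are C4, N5 and S9 of the open-chain partner and C2 and C6 of the ring partner; C4-C6 and S9-C2 form at them, C4-N5 is triple on the left and double on the right, and C6-C2 drops to a single bond. The labelled atoms bear about as much charge, whatever its sign, at the transition state as at the reactant end of the path: within 0.10 e. In every 100 of the 8,461 steps computed alike whose labelled atoms bear about as much charge, signs aside, at the transition state, within 0.10 e, acetonitrile in the conductor-like model lowers the barrier in 54, raises it in 13 and leaves it about the same in 33: this step belongs to the 13 with the higher barrier; in SMD acetonitrile raises this step's barrier.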